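On the drawing, `C[N-:4][N+:6]#[C:1]C(F)(F)F.CC[C:8]#[CH:2]>>CC[c:8]1[c:1](C(F)(F)F)[n:6][n:4](C)[cH:2]1`, a trifluoromethyl group sits on C1 and a methyl group on N4, the two ends of the three-atom chain C1, N6, N4. As drawn, from left to right, this step is a 1,3-dipolar cycloaddition of a nitrile imine to an alkyne. The formal charges of the chain lie on its nitrogens: N6 is positive and is joined to C1 by a triple bond, and N4 is negative and is joined to N6 by a single bond. The alkyne is terminal. Its inner carbon C8 bears an ethyl group, its end carbon C2 bears one hydrogen, and C8-C2 is drawn as a triple bond. Two bonds form, and the drawing pairs the ends this way: C1-C8 joins the carbon with the trifluoromethyl group to the carbon with the ethyl group, and N4-C2 joins the methylated nitrogen to the carbon with the hydrogen. What is new in the product is a neutral five-membered ring holding two adjacent nitrogens, with the trifluoromethyl and ethyl groups on neighbouring ring carbons and the methyl group on the nitrogen next to the ring carbon that bears the hydrogen. Gas phase, electronic energies, barriers from the separated molecules; the geometries come from B3LYP-D3(BJ)/def2-SVP. 10.2 kcal/mol at B3LYP/def2-SVP, 4.1 kcal/mol at B3LYP-D3(BJ)/def2-SVP: this step's barrier moves by -6.1 kcal/mol between the two. The 112 steps of its class computed alike show -6.0 kcal/mol in the median for that change, eight of ten between -7.6 kcal/mol and -4.8 kcal/mol: this step lies inside that span. For a next step computed alike expect the barrier at B3LYP-D3(BJ)/def2-SVP within 1.6 kcal/mol of its barrier at B3LYP/def2-SVP plus the class's median: in the class itself that held for eight of ten or more of the steps. This step's own barriers, 10.2 kcal/mol at B3LYP/def2-SVP and 4.1 kcal/mol at B3LYP-D3(BJ)/def2-SVP, differ by 6.1 kcal/mol; the class's median added gives a sum of 4.2 kcal/mol, 0.1 kcal/mol away: within the allowance. This step belongs to the 112 steps counted.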